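`O=[C:7]=[C:3](F)F.FC(F)(F)[C:5]#[CH:6]>>O=[C:7]1[C:3](F)(F)[CH:6]=[C:5]1C(F)(F)F`

`O=[C:7]=[C:3](F)F.CO[C:5]#[CH:6]>>CO[C:5]1=[CH:6][C:3](F)(F)[C:7]1=O`

Read from left to right, both reactions drawn here are of one class: each is a [2+2] cycloaddition of a ketene with an alkyne to a cyclobutenone.

The ketene is the same in the trifluoromethyl member and the methoxy member: its carbonyl carbon C7 is doubly bonded to the oxygen and to C3, and C3 carries two fluorine atoms. The partner in each is an alkyne with the triple bond C5-C6, where C6 bears one hydrogen. The two reactions also share their bond changes. C3-C6 forms between the fluorinated ketene carbon and the hydrogen-bearing alkyne carbon, and C7-C5 forms between the carbonyl carbon and the substituted alkyne carbon. No bond breaks as drawn: C3-C7, a double bond in the ketene, is a single bond in the product, and C5-C6, a triple bond in the alkyne, is a double bond in the product. The one group that is changed stands on C5, an atom of the new bond C7-C5: the trifluoromethyl member has a trifluoromethyl group there, attached through its carbon, and the methoxy member a methoxy group, attached through its oxygen. Each product is a cyclobutenone, with a ring of four carbon atoms. Its ring runs C7, C3, C6, C5: C7 carries the carbonyl oxygen, C3 keeps both fluorine atoms, C6 its hydrogen, and C5 the changed group.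

Every barrier below is an electronic energy at B3LYP-D3(BJ)/def2-SVP; the geometries come from the gas phase for both media; the two barriers have the same kind of zero: the separated molecules; no lower barrier is named where the two lie within 1.0 kcal/mol. The barriers in the gas phase are 7.5 kcal/mol for the trifluoromethyl member and 2.8 kcal/mol for the methoxy member; between the two lies a gap of 4.7 kcal/mol, the methoxy member being the lower. In a conductor-like polarizable continuum model of toluene the calculation gives 7.0 kcal/mol for the trifluoromethyl member and 2.3 kcal/mol for the methoxy member; between the two lies a gap of 4.7 kcal/mol, the methoxy member being the lower. From the gas phase to the conductor-like model of toluene the trifluoromethyl member's barrier moves by -0.5 kcal/mol and the methoxy member's by -0.5 kcal/mol; the gap, the methoxy member's barrier less the trifluoromethyl member's, stays at -4.7 kcal/mol: unchanged to the tenth. Across 66 counted pairs of 59 reactions in this class, the median size of a barrier's move is 0.8 kcal/mol, that of a gap's move 0.3 kcal/mol; 0.8 kcal/mol or less is the move of eight gaps in ten; the order that is called in the gas phase, in 57 pairs, stands in the conductor-like model of toluene in 56, is turned round in none and is too close to call in 1; this pair is one of those counted. When a further pair of the class is taken up, carry the gap over from the gas phase to the conductor-like model of toluene unchanged and allow 0.8 kcal/mol, which covers eight cases of ten; a barrier by itself moves by 0.8 kcal/mol in the median, at least twice as far as a gap (0.3 kcal/mol); none of these numbers says how accurate the continuum model is. Here the gap moves by 0.0 kcal/mol, which is within the allowance of 0.8 kcal/mol; the order of the two holds, with the methoxy member the lower in the gas phase as in the conductor-like model of toluene.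

How often such an estimate holds was counted on some computed cases of the class; for further cases it may hold less often.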